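`Br[C:5]#[N+:8][O-:4].N#CC/[N:7]=[CH:2]/c1ccccc1`

Which bonds change in this step, and what barrier does the calculation give for it?

Start with the bonds to be made, C5-N7 and O4-C2, and read them off the reaction as drawn: `Br[C:5]#[N+:8][O-:4].N#CC/[N:7]=[CH:2]/c1ccccc1>>N#CC[N:7]1[C:5](Br)=[N:8][O:4][C@H:2]1c1ccccc1`. As drawn, from left to right, this step is a 1,3-dipolar cycloaddition of a nitrile oxide to an imine.

Take the two molecules in turn. The nitrile oxide is `Br[C:5]#[N+:8][O-:4]`, a chain that runs from C5 through N8 to O4. C5 carries the bromine and is joined to N8 by a triple bond. N8 bears the formal positive charge and O4, at the other end of the chain, the formal negative charge.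

The imine is `N#CC/[N:7]=[CH:2]/c1ccccc1`, with its double bond between N7 and C2. N7 carries a cyanomethyl group, and C2 carries one hydrogen and a phenyl ring. No bond of the cyano group or of the phenyl ring changes.

Now pair the ends. C5 takes N7 as its new partner, and O4 takes C2. Nothing leaves either molecule, and no bond breaks outright. Two multiple bonds give up order to make room for the new ones: C5-N8 is drawn triple in the nitrile oxide and double in the product, and N7-C2 drops to a single bond. O4-N8 is drawn as a single bond on both sides.

The product is `N#CC[N:7]1[C:5](Br)=[N:8][O:4][C@H:2]1c1ccccc1`. What is new in it is a ring of five atoms, closed by C5-N7 and O4-C2. In that ring C5 bears the bromine, N7 the cyanomethyl group, and C2, drawn as a stereocentre, the hydrogen and the phenyl ring. It carries no formal charge.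

Both barriers are electronic energies in the gas phase, counted from the separated molecules, on geometries from B3LYP-D3(BJ)/def2-SVP. This step's barrier reads 14.5 kcal/mol at B3LYP/def2-SVP and 5.3 kcal/mol at B3LYP-D3(BJ)/def2-SVP, a move by -9.2 kcal/mol. Of its class 50 steps are computed alike: for them that move has a median of -7.6 kcal/mol, and eight of ten lie between -9.2 kcal/mol and -5.6 kcal/mol: this step lies at the lower edge of that span. Add the class's median to a barrier at B3LYP/def2-SVP: in eight of ten or more of these steps the sum lay within 2.0 kcal/mol of the barrier at B3LYP-D3(BJ)/def2-SVP; on a next step of the class allow for as much. For this step the sum is 6.9 kcal/mol and the barrier at B3LYP-D3(BJ)/def2-SVP 5.3 kcal/mol: 1.6 kcal/mol apart, within the allowance; without the median added the miss is 9.2 kcal/mol; this step is one of the 50 steps counted.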